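The reactant is a chain in which a formamidine unit is joined through its amino nitrogen to a carbon that also carries a hydroxyl group and a terminal methylene group; the whole step is `[H]/N=[CH:8]/[NH:6][C:1](=C)[OH:5]>>[H]/N=[CH:8]/[OH:5].C=[C:1]=[NH:6]`. The products as drawn are a formimidic acid and a ketenimine. C8-O5 forms, while N6-C8 and C1-O5 break, and the reacting atoms close a ring of four atoms at the transition state. In the calculation, at the product end of the path the product molecules lie side by side in one complex.

In e, and in the order reactant end of the path, transition state, product end, the labelled atoms bear these IAO charges, at B3LYP-D3(BJ)/def2-SVP: C8 0.14, 0.24, 0.23; N6 -0.29, -0.53, -0.39; C1 0.32, 0.29, 0.22; O5 -0.48, -0.30, -0.47. O5 is the hydroxyl oxygen, bonded to C1 in the reactant and to the formimidoyl carbon C8 in the product; N6 is the amino nitrogen that links these two carbons. For this pair of atoms, of the three places it is at the transition state that O5 is most positive: by 0.18 e against the reactant end of the path, by 0.17 e against the product end; of the three places it is at the transition state that N6 is most negative: by 0.24 e against the reactant end of the path, by 0.14 e against the product end.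

Bond by bond, the Wiberg order (IAO basis, at B3LYP-D3(BJ)/def2-SVP) at the reactant end of the path, the transition state, the product end: C8-O5 0.00, 0.66, 1.09; N6-C8 1.22, 0.41, 0.01; C1-O5 1.14, 0.76, 0.00; N6-C1 1.04, 1.37, 2.08. N6-C8 is the link between the amino nitrogen and the amidine carbon, and C1-O5 is the bond that holds the hydroxyl group on the enol carbon. The calculation finds that of the bonds that form or break, N6-C8, which breaks, has come furthest at the transition state, 67% of its change in bond order, and C1-O5, which breaks, least, 33%. The synchronicity at the transition state is 0.81: it is counted only over the bonds that form or break (C8-O5, N6-C8 and C1-O5), not over those that only change their order, and 1 would mean that all of them have gone through the same share of their change in bond order. The Wiberg orders of an atom's own changing bonds, summed at the reactant end of the path, then at the transition state, then at the product end: O5 (C8-O5 and C1-O5): 1.14, 1.42, 1.09, with its highest value at the transition state; N6 (N6-C8 and N6-C1): 2.26, 1.78, 2.09, with its lowest value at the transition state. Highest at the transition state, by 0.10 or more against both ends, in 97, neither highest nor lowest by that much in 2, lowest in 1: that is how the sum of the orders of an atom's changing bonds stands in every 100 labelled nitrogen and oxygen atoms, in the steps computed for this set as this one was, that have two or more such bonds and are more positive at the transition state than at either end of the path; O5 is among the 97 with the highest sum at the transition state. For the passage of the hydroxyl group from C1 to C8 through the ring of four atoms, the computed path shows a barrier of 83.7 kcal/mol in electronic energy above the minimum at the reactant end of the path at ωB97M-V/def2-TZVP//B3LYP-D3(BJ)/def2-SVP in the gas phase.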